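`s1c(nc(CC(NCc2ccccc2)=O)c1)-c1[c:5](cccn1)[O-:1].[CH2:6](C=C)[Br:4]`

O1-C6 has to form and C6-Br4 has to break in this step: `s1c(nc(CC(NCc2ccccc2)=O)c1)-c1[c:5](cccn1)[O-:1].[CH2:6](C=C)[Br:4]>>C(=C)[CH2:6][O:1][c:5]1cccnc1-c1nc(cs1)CC(NCc1ccccc1)=O.[Br-:4]`. The step is a displacement of halide from an alkyl halide by an aryloxide.

Look at the two reacting centres as drawn. In the substrate, O1 carries the minus sign and hangs on ring carbon C5. That ring has six members, one of them a nitrogen. One carbon beside C5 carries a second ring, which holds sulfur and nitrogen, and that second ring bears the side chain with the benzyl amide. In the allyl bromide, C6 is a methylene carbon, bonded to Br4 on one side and to the vinyl group on the other. In the product, O1 is bonded to both C5 and C6, and the bromide stands alone.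

What do the two changing bonds look like at the transition state, how much bond is there in each, and how large is the barrier? Take the lengths of the two bonds in the three pictures. The reactant side has a C6-Br4 separation of 1.98 Å at the path's start, and the product side has O1-C6 of length 1.44 Å in the path's last minimum. Between these two pictures, the saddle point shows 2.01 Å for O1-C6 and 2.53 Å for C6-Br4 in the transition structure.

Lengths alone leave open how much bonding each contact carries. For that question, GFN2-xTB yielded both the charges and the Wiberg bond orders. The computed transition state has a bond order of 0.31 for O1-C6 at the saddle point and a bond order of 0.43 for C6-Br4. What about the bond that ties the oxygen to its ring? The same structure has a bond order of 1.30 for C5-O1.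

Which partner gives electrons? The substrate has given up charge at the transition state, and the allyl bromide has taken up charge at the transition state.

That leaves the height of the climb. The origin of both energies and geometries is a neural network potential named OrbMol v2. For the energies, the zero is the complex of both partners, in gas-phase electronic energy, unless said otherwise. For this displacement, the computation gives a barrier that comes to 15.8 kcal/mol. The path was followed from one initial conformer. The potential mimics ωB97M-V in def2-TZVPD.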